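Start with the groups at the reacting atoms, which you can read straight off this drawing: `C[N+:6](=[CH2:7])[N-:9]C(=O)C(F)(F)F.CC(=O)O[CH:5]=[CH2:1]>>CC(=O)O[C@H:5]1[CH2:7][N:6](C)[N:9](C(=O)C(F)(F)F)[CH2:1]1`. The step drawn here, read from left to right, is a 1,3-dipolar cycloaddition of an azomethine imine to an alkene.

What stands on the left? The first molecule, `[CH2:7]=[N+:6](C)[N-:9]C(=O)C(F)(F)F`, has N6 as its middle atom, and N6 carries a methyl group and a formal positive charge. N6 is double-bonded to C7, a methylene end, and single-bonded to N9. N9 carries the formal negative charge and a trifluoroacetyl group. The second molecule, `[CH2:1]=[CH:5]OC(C)=O`, is vinyl acetate. Its alkene carbons are not alike: C5 bears one hydrogen and the acetoxy group, attached through oxygen, while C1 is a methylene end with two hydrogens.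

And on the right? There is one molecule, `CC(=O)O[C@H]1CN(C)N(C(=O)C(F)(F)F)C1`, with a saturated five-membered ring of three carbons and two nitrogens.

Which bonds are new? Two bonds form. C7-C5 joins the methylene end of the first molecule to the carbon with the acetoxy group, and N9-C1 joins the acylated nitrogen to the methylene end of the alkene.

What becomes of the two double bonds? C7-N6 drops to a single bond, and C5-C1 drops to a single bond.

What do you see at the atoms themselves? Both nitrogens are neutral as drawn on the product side, with the formal charges gone. C5 is drawn as a stereocentre, with a single configuration.

Electronic energies in the gas phase are used throughout; each reaction energy is taken between the separate, relaxed molecules of the two sides; both levels are run on one set of geometries, from B3LYP-D3(BJ)/def2-SVP. The reaction energy of this step is -46.0 kcal/mol at B3LYP-D3(BJ)/def2-SVP, -47.5 kcal/mol at ωB97M-V/def2-TZVP: a shift of -1.5 kcal/mol. Within the class, over 494 counted steps, the same change of level shifts the reaction energy by -2.0 kcal/mol in the median, by -2.9 kcal/mol to -0.6 kcal/mol in eight of ten; among those counted, this step lies inside that span. For a further step of this class, the reaction energy at ωB97M-V/def2-TZVP is estimated as the one at B3LYP-D3(BJ)/def2-SVP less 2.0 kcal/mol; 1.4 kcal/mol is the margin (how far that span reaches from its median); it is the shift's spread that the margin measures: how near either level comes to the true value is another matter; the margin, 1.4 kcal/mol, is more than half of the median's 2.0 kcal/mol: the rule tells which way the reaction energy shifts rather than by how much. Applied to this step, the rule turns -46.0 kcal/mol into -48.0 kcal/mol (less 2.0 kcal/mol), against -47.5 kcal/mol at ωB97M-V/def2-TZVP, 0.5 kcal/mol away, inside the margin; the rule aside, 1.5 kcal/mol separates the value at B3LYP-D3(BJ)/def2-SVP from the value at ωB97M-V/def2-TZVP.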